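How far along its path does the saddle point of this step lie, and where does that place the step among the others of its class? At the reactant end of the path, before any bond has started to change, stands the open-chain cation on the left of `CC[C:4](=[CH2:2])[C:5](=[OH+])/[CH:9]=[CH:8]/C(F)(F)F>>CC[C+:4]1[CH2:2][C@@H:8](C(F)(F)F)[CH:9]=[C:5]1O`. The step drawn here, read from left to right, is a Nazarov cyclisation.

The cation is a protonated ketone: C5 is the carbonyl carbon, and the formal positive charge stands on its oxygen, which carries a hydrogen. C5 has two carbon neighbours, C4 and C9, and each of these belongs to a carbon-carbon double bond. On one side, C4 is doubly bonded to C2, a methylene end, and C4 also bears an ethyl group. On the other side, C9 is doubly bonded to C8. C9 carries one hydrogen, and C8 carries one hydrogen and the trifluoromethyl group. The carbon chain of the reacting atoms therefore runs C2, C4, C5, C9, C8, and its two ends, C2 and C8, are unbonded in the reactant.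

The step joins those two ends. C2-C8 forms, and it is the one new bond of the step; no bond breaks. C5-C9 rises to a double bond. C2-C4 drops to a single bond. C9-C8 drops to a single bond. The product on the right of the reaction holds a five-membered ring of carbon atoms.

In the product, C8, one atom of the new bond, is a stereocentre bearing the trifluoromethyl group and one hydrogen. C2, the other atom of the new bond, is a ring methylene carrying two hydrogens and no further substituent. C4, bonded to C2 and to C5, keeps its ethyl group and now carries the formal positive charge as drawn. C5 carries a hydroxyl group and is doubly bonded to C9, which keeps its one hydrogen, so the drawn product is an enol beside a cationic carbon.

At B3LYP-D3(BJ)/def2-SVP in the gas phase: electronic energies, counted from the minimum at the reactant end of the path; a bond's progress is the share made of its change in Wiberg bond order between the path's two ends. 14.3 kcal/mol up to the saddle point, -16.5 kcal/mol from end to end of the path. The saddle point in numbers: C2-C8 2.21 Å (bond order 0.38). 36%: so far the forming bond has come at the saddle point; over 134 steps of the class, computed alike, the median is 40%, and the middle eight tenths run from 33% to 50%: this step lies inside that span. These steps split at their median reaction energy, -5.8 kcal/mol: the half with the lower reaction energies has its saddle points at a median of 36%, the other half at 46%: in this class the bonds have come less far at the saddle points of the steps with the lower reaction energies; this step is of the half with the lower reaction energies. Its class beside two others computed alike, in the order of their median reaction energies; each gives that median and the median of how far the bonds have come at the saddle points: a 1,3-dipolar cycloaddition of an azomethine imine to an alkene, 126 steps: -37.4 kcal/mol, 31%; a [2+2] cycloaddition of two ketenes to a cyclobutane-1,3-dione, 68 steps: -27.8 kcal/mol, 39%; this step's class, 134 steps: -5.8 kcal/mol, 40%. Eight of ten or more of the steps of this step's class keep within 10 points of its median; allow for as much on a next step of the class; less far the lower that next step's reaction energy.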